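Notes to self on one saddle point and the several numbers that get called its barrier. Selenium sits between two methylene carbons, and two further methylene groups close the saturated ring. Its partner is a peracid: a methyl group on a carbonyl carbon, and on that same carbon a chain of two oxygens that ends in hydrogen.

The step as drawn is `C1CC[Se:5]C1.C[C:9](=[O:2])[O:8][OH:3]>>C1CC[Se:5](=[O:3])C1.C[C:9]([OH:2])=[O:8]`. In the labels, O3 is the end oxygen of the chain and carries H3, O8 is the chain oxygen on C9, and O2 is the carbonyl oxygen.

As drawn, from left to right, this step is an oxidation of a selenide to the selenoxide by a peracid.

Reading across the arrow, Se5-O3 forms and O3-O8 breaks. O3-H3 breaks too, and H3-O2 forms. On the acid side, C9-O2 drops to a single bond and O8-C9 gains double-bond character.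

So what do I quote when somebody asks how high the saddle point of this step stands? And how far does that number move as each kind of energy is brought in?

For everything below, barriers are counted from the separated molecules; unless something else is named they are given in electronic energy, in the gas phase, at ωB97M-V/def2-TZVP//B3LYP-D3(BJ)/def2-SVP. The starting number is a barrier in electronic energy above the separated molecules at ωB97M-V/def2-TZVP//B3LYP-D3(BJ)/def2-SVP in the gas phase that comes to 12.2 kcal/mol.

Zero-point vibration comes in next, and the calculation has a barrier in electronic energy with zero-point energy above the separated molecules at ωB97M-V/def2-TZVP//B3LYP-D3(BJ)/def2-SVP in the gas phase that comes to 11.8 kcal/mol. Note the shift as well: going from electronic energy to electronic energy with zero-point energy at B3LYP-D3(BJ)/def2-SVP in the gas phase moves the barrier, counted from the separated molecules, by 0.4 kcal/mol, which counts as about the same.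

For enthalpy the step carries a barrier in enthalpy above the separated molecules at ωB97M-V/def2-TZVP//B3LYP-D3(BJ)/def2-SVP in the gas phase that comes to 12.0 kcal/mol. On the same comparison, going from electronic energy to enthalpy at B3LYP-D3(BJ)/def2-SVP in the gas phase moves the barrier, counted from the separated molecules, by 0.2 kcal/mol, which counts as about the same.

Free energy with harmonic modes is the next kind, and here the step shows a barrier in free energy (harmonic, 1 atm) above the separated molecules at ωB97M-V/def2-TZVP//B3LYP-D3(BJ)/def2-SVP in the gas phase that comes to 21.8 kcal/mol. Written as a shift, going from electronic energy to free energy (harmonic, 1 atm) at B3LYP-D3(BJ)/def2-SVP in the gas phase raises the barrier, counted from the separated molecules, by 9.6 kcal/mol.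

Treating the low modes after Grimme, I get a barrier in free energy (low modes after Grimme, 1 atm) above the separated molecules at ωB97M-V/def2-TZVP//B3LYP-D3(BJ)/def2-SVP in the gas phase that comes to 23.5 kcal/mol.

The last choice is the reference state. A standard state is the reference concentration at which each dissolved species is counted when its free energy is quoted.

With the molar reference and harmonic modes, the step has a barrier in free energy (harmonic, 1 M) above the separated molecules at ωB97M-V/def2-TZVP//B3LYP-D3(BJ)/def2-SVP in the gas phase that comes to 19.9 kcal/mol. Keeping that molar reference and using the Grimme treatment of low modes, the calculation arrives at a barrier in free energy (low modes after Grimme, 1 M) above the separated molecules at ωB97M-V/def2-TZVP//B3LYP-D3(BJ)/def2-SVP in the gas phase that comes to 21.6 kcal/mol. For this last pair of choices, going from electronic energy to free energy (low modes after Grimme, 1 M) at B3LYP-D3(BJ)/def2-SVP in the gas phase raises the barrier, counted from the separated molecules, by 9.4 kcal/mol.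

Where does the step lead, once the selenoxide and the acid are formed?

The path ends with a -35.9 kcal/mol reaction energy in electronic energy between the minima at the two ends of the path at B3LYP-D3(BJ)/def2-SVP in the gas phase.

The step closes with a -39.8 kcal/mol reaction energy in electronic energy between the minima at the two ends of the path at ωB97M-V/def2-TZVP//B3LYP-D3(BJ)/def2-SVP in the gas phase.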